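In `COc1cc[n:8]cc1.C[CH:4](C)[Cl:7]>>COc1cc[n+:8]([CH:4](C)C)cc1.[Cl-:7]`, the carbon C4 carries two methyl groups, one hydrogen and Cl7, and N8 is the nitrogen of a six-membered ring with a methoxy group on the ring carbon opposite it. The left side holds two neutral molecules, while the right side holds a ring cation with its formal charge on N8 and a chloride anion. The bond N8-C4 forms and the bond C4-Cl7 breaks. As drawn, from left to right, this step is a Menshutkin-type alkylation of an azine at nitrogen by an alkyl halide.

From these structures one would expect N8 to attack C4 from the side opposite Cl7. The forecaster reasoned that the two methyl groups on C4 would make that approach harder than at a primary alkyl chloride and would raise the barrier. It reasoned that the methoxy group should place extra electron density on N8 and should lower the barrier. The forecaster concluded that these two effects should leave a barrier of ordinary height for this kind of step in a polar medium. The forecaster reasoned that the continuum would solvate the cation and the chloride anion well and that the reaction energy should be moderately negative. It argued that the relatively large ions and the new bond to a secondary carbon should keep that energy from being deeply negative.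

To put numbers on these questions, the level is ωB97M-V/def2-TZVP//B3LYP-D3(BJ)/ma-def2-SVP (with p functions on hydrogen) in a conductor-like polarizable continuum model of acetonitrile and the energies are given in electronic energy, unless something else is named; a barrier is counted from the separated molecules; the geometries were optimised in that medium too. The calculation gives a barrier of 20.8 kcal/mol in electronic energy above the separated molecules at ωB97M-V/def2-TZVP//B3LYP-D3(BJ)/ma-def2-SVP (with p functions on hydrogen) in a conductor-like polarizable continuum model of acetonitrile. The blind forecast of 27.0 kcal/mol for the barrier in electronic energy above the separated molecules at ωB97M-V/def2-TZVP//B3LYP-D3(BJ)/ma-def2-SVP (with p functions on hydrogen) in a conductor-like polarizable continuum model of acetonitrile lies 6.2 kcal/mol over the calculated value.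

One saddle point can be quoted in several kinds of energy, and the bare electronic energy is only the start. Zero-point energy brings a barrier of 20.4 kcal/mol in electronic energy with zero-point energy above the separated molecules at ωB97M-V/def2-TZVP//B3LYP-D3(BJ)/ma-def2-SVP (with p functions on hydrogen) in a conductor-like polarizable continuum model of acetonitrile. Enthalpy comes next, with a barrier of 21.0 kcal/mol in enthalpy above the separated molecules at ωB97M-V/def2-TZVP//B3LYP-D3(BJ)/ma-def2-SVP (with p functions on hydrogen) in a conductor-like polarizable continuum model of acetonitrile. The activation quantity that enters the rate constant refers to a given temperature and a chosen standard state. The harmonic treatment comes out as a barrier of 30.7 kcal/mol in free energy (harmonic, 1 atm) above the separated molecules at ωB97M-V/def2-TZVP//B3LYP-D3(BJ)/ma-def2-SVP (with p functions on hydrogen) in a conductor-like polarizable continuum model of acetonitrile. The treatment of the low modes leads to a barrier of 32.2 kcal/mol in free energy (low modes after Grimme, 1 atm) above the separated molecules at ωB97M-V/def2-TZVP//B3LYP-D3(BJ)/ma-def2-SVP (with p functions on hydrogen) in a conductor-like polarizable continuum model of acetonitrile. The standard state is the next choice, and for the harmonic treatment it brings a barrier of 28.8 kcal/mol in free energy (harmonic, 1 M) above the separated molecules at ωB97M-V/def2-TZVP//B3LYP-D3(BJ)/ma-def2-SVP (with p functions on hydrogen) in a conductor-like polarizable continuum model of acetonitrile. The counterpart with the treated low modes is a barrier of 30.3 kcal/mol in free energy (low modes after Grimme, 1 M) above the separated molecules at ωB97M-V/def2-TZVP//B3LYP-D3(BJ)/ma-def2-SVP (with p functions on hydrogen) in a conductor-like polarizable continuum model of acetonitrile.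

Other levels can be applied to the same structures. On the geometries optimised at B3LYP-D3(BJ)/ma-def2-SVP (with p functions on hydrogen), the saddle point's and those of the minima on both sides, the barrier in electronic energy above the separated molecules in a conductor-like polarizable continuum model of acetonitrile comes to 12.8 kcal/mol at B3LYP-D3(BJ)/ma-def2-SVP (with p functions on hydrogen), 22.1 kcal/mol at M06-2X/def2-TZVP, 20.8 kcal/mol at ωB97X-D/def2-TZVP and 20.8 kcal/mol at ωB97M-V/def2-TZVP.

What remains is where the step leads. The path ends with a -18.5 kcal/mol reaction energy in electronic energy between the minima at the two ends of the path at ωB97M-V/def2-TZVP//B3LYP-D3(BJ)/ma-def2-SVP (with p functions on hydrogen) in a conductor-like polarizable continuum model of acetonitrile. The geometry's own level has a -26.2 kcal/mol reaction energy in electronic energy between the minima at the two ends of the path at B3LYP-D3(BJ)/ma-def2-SVP (with p functions on hydrogen) in a conductor-like polarizable continuum model of acetonitrile. The separated products give a -13.9 kcal/mol reaction energy in electronic energy between the separate, relaxed molecules of the two sides at ωB97M-V/def2-TZVP//B3LYP-D3(BJ)/ma-def2-SVP (with p functions on hydrogen) in a conductor-like polarizable continuum model of acetonitrile. The blind forecast of -8.0 kcal/mol for the reaction energy in electronic energy between the separate, relaxed molecules of the two sides at ωB97M-V/def2-TZVP//B3LYP-D3(BJ)/ma-def2-SVP (with p functions on hydrogen) in a conductor-like polarizable continuum model of acetonitrile lies 5.9 kcal/mol over the calculated value.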